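Start with what the drawing settles. In the ethyl member the reaction is `CC/[CH:4]=[CH:1]/[CH:8]=[CH2:6].O=C[C:5](Cl)=[CH2:9]>>CC[C@H:4]1[CH:1]=[CH:8][CH2:6][C@@:5](Cl)(C=O)[CH2:9]1`. The methoxy member differs in one group: its diene is `[CH2:6]=[CH:8]/[CH:1]=[CH:4]/OC`. That group sits on C4, an atom that gains a bond. The dienophile `[CH2:9]=[C:5](Cl)C=O` carries chlorine and a formyl group on C5, which gains a bond as well. Two bonds form, C6-C5 and C4-C9, and they close a ring of six atoms. C1-C4, C6-C8 and C5-C9 each drop to a single bond, and C8-C1 rises to a double bond.

Can the structures alone say what this swap does to the barrier? The forecaster judged the ethyl group a weak donor and the methoxy group a much stronger one. The forecaster reasoned that the methoxy group would narrow the orbital gap to the dienophile and bring the barrier down. The forecaster thought that the polarization of the methoxy diene would suit the opposite pairing of ends and that part of that advantage would be lost. The forecaster concluded that the methoxy member would have the lower barrier and would keep a definite gap below the ethyl member.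

The level is ωB97M-V/def2-TZVP//B3LYP-D3(BJ)/def2-SVP in the gas phase, the energies are given in electronic energy and a barrier is counted from the separated molecules, unless something else is named. On the direction of the effect, the blind forecast that the methoxy member would have the lower barrier does not hold: the barrier in electronic energy above the separated molecules at ωB97M-V/def2-TZVP//B3LYP-D3(BJ)/def2-SVP in the gas phase for the ethyl member, 15.4 kcal/mol, is lower than that for the methoxy member, 17.5 kcal/mol. The blind forecast of 2.0 kcal/mol for the gap by which the methoxy member would lie below the other, both barriers taken in electronic energy above the separated molecules at ωB97M-V/def2-TZVP//B3LYP-D3(BJ)/def2-SVP in the gas phase, came out 4.1 kcal/mol too large. The barrier in electronic energy above the separated molecules at ωB97M-V/def2-TZVP//B3LYP-D3(BJ)/def2-SVP in the gas phase of the methoxy member lies 2.1 kcal/mol above that of the ethyl member.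

What do the two transition states look like? In the ethyl member the reacting atoms form a ring of six atoms, endo and with the formyl group s-cis to the C5-C9 double bond. In the methoxy member the reacting atoms form a ring of six atoms, endo and with the formyl group s-cis to the C5-C9 double bond. To compare the bonds, a scale is needed: bond orders are Wiberg bond orders in the IAO basis, at B3LYP-D3(BJ)/def2-SVP.

The varied group stands on C4. The bond to ask about is C4-C9. How does it stand against its partner bond in each member? At the transition state of the ethyl member, C4-C9 is further along than C6-C5, and at the transition state of the methoxy member, C4-C9 is further along than C6-C5. Does the swap alter how far the bonds have come between the members? The two members are about the same in the mean share of their change in bond order that the two forming bonds have made and the share of its change in bond order that C4-C9 has made, all at the transition state.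

The remaining bond to ask about is C6-C5, at the other end of the diene, where the methylene end meets the carbon with chlorine and formyl. The share of its change in bond order that C6-C5 has made at the transition state of the methoxy member, 29%, is larger than that at the transition state of the ethyl member, 22%. How evenly do the two forming bonds change? The calculation has this answer: the synchronicity at the transition state of the methoxy member, 0.76, is larger than that at the transition state of the ethyl member, 0.63. And where on the path do these structures stand? The transition state is early in both members.

Where does the step end? The reaction energy in electronic energy between the separate, relaxed molecules of the two sides at ωB97M-V/def2-TZVP//B3LYP-D3(BJ)/def2-SVP in the gas phase for the ethyl member, -47.3 kcal/mol, is lower than that for the methoxy member, -43.0 kcal/mol.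

One check remains: how far do the barriers hang on the energy method? The barrier in electronic energy above the separated molecules at B3LYP-D3(BJ)/def2-SVP in the gas phase for the ethyl member, 8.6 kcal/mol, is lower than that for the methoxy member, 10.9 kcal/mol.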